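Groups first. In `C/[CH:9]=[CH:1]/C` the double bond joins C9 and C1; each of these two carbons bears one methyl group and one hydrogen, and the two methyl groups stand trans across the double bond. Nothing else sits on the alkene. In `C[C:10](=[O:6])[O:8][OH:7]` C10 carries a methyl group, a doubly bonded O6 and a singly bonded O8; O8 is joined to O7, and O7 carries H7, the one hydrogen on oxygen in that molecule.

Whole step with its labels: `C/[CH:9]=[CH:1]/C.C[C:10](=[O:6])[O:8][OH:7]>>C[C@@H:9]1[C@@H:1](C)[O:7]1.C[C:10]([OH:6])=[O:8]`. As drawn, from left to right, this step is an epoxidation of an alkene by a peracid (the Prilezhaev reaction).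

Now O7, the outer oxygen of the peracid chain: it crosses over to the alkene. On the alkene side, C9-O7 forms and C1-O7 forms, both to this one oxygen, and C9-C1 drops to a single bond. On the peracid side, O7-O8 breaks and O7-H7 breaks. H7 stays on the acid part: the new H7-O6 bond forms at the oxygen that was doubly bonded to C10. The carbon end then rebuilds itself: O8-C10 rises to a double bond and C10-O6 drops to a single bond, so the two oxygens on C10 swap roles.

The new ring in the epoxide `C[C@H:9]1[O:7][C@@H:1]1C` is three-membered, with one oxygen in it, and the two methyl groups stand trans on that ring. C9 and C1 now each bear O7 beside their methyl group and hydrogen. The other product, `CC(=O)O`, is acetic acid.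

Electronic energies in the gas phase, barriers from the separated molecules; both levels on geometries from B3LYP-D3(BJ)/def2-SVP. Between M06-2X/def2-TZVP and ωB97M-V/def2-TZVP this step's barrier moves by -4.0 kcal/mol: from 25.4 kcal/mol to 21.4 kcal/mol. For that change the class's median is -3.9 kcal/mol over 176 steps computed alike; eight of ten lie between -4.4 kcal/mol and -3.1 kcal/mol; this step lies inside that span. For a next step of this class computed alike: add the class's median to the barrier at M06-2X/def2-TZVP and allow for 0.8 kcal/mol: in eight of ten or more of these steps the sum lay that near the barrier at ωB97M-V/def2-TZVP. For this step too the sum came within the allowance: 21.5 kcal/mol, 0.1 kcal/mol from its barrier at ωB97M-V/def2-TZVP; without the median added the miss is 4.0 kcal/mol; this step is one of the 176 steps counted.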